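Start with what is drawn. The reactant `[H]/N=[C:6](/N)[CH:1](N)/[C:8](C)=[CH:5]\[CH3:3]` has a central carbon, C1, that carries an amino group and is joined on one side to the amidine carbon C6 and on the other to the alkene carbon C8. C6 bears an amino group and an imine nitrogen. C8 carries a methyl group and is double-bonded to C5, and C5 is joined to the methyl carbon C3, which holds H3. The products are the dienamine `[CH2:3]=[CH:5]/[C:8](C)=[CH:1]\N` and the formamidine `[H]/N=[CH:6]/N`. To get there, C1-C6 breaks, C3-H3 breaks and C6-H3 forms. In the drawn structures C1-C8 rises to a double bond, C8-C5 drops to a single bond and C3-C5 rises to a double bond. The reacting atoms C6, C1, C8, C5, C3 and H3 form a ring of six at the transition state.

What would one expect from these structures alone? The forecaster reasoned that the amino group on C1 would feed into the developing C1-C8 double bond and would steady any positive character at C1 as C1-C6 loosens. It reasoned that this should bring the barrier down relative to an all-carbon case. The forecaster thought that the nitrogen groups on C6 would make that carbon a reluctant taker of the hydrogen, so that the hydrogen transfer should come later and the carbon-carbon cleavage should be the leading motion. The forecaster judged that these two effects would offset each other when it guessed the barrier. It expected all the bond changes to go through the six-atom ring in one event, with no intermediate and with a transition state roughly midway.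

Now the walk along the computed path, with two conventions set down beforehand. On the energies: unless something else is named, an energy here is an electronic energy at B3LYP-D3(BJ)/def2-SVP in the gas phase, and a barrier is counted from the minimum at the reactant end of the path. On the bonds: by bond order is meant the Wiberg bond order in the IAO basis.

At the reactant end of the stretch, the thing to look at is how close H3 already sits to C6 and how long the C1-C6 bond is: at 1% of the stretch of the path in which the bonds change the electronic energy at B3LYP-D3(BJ)/def2-SVP in the gas phase is 18.2 kcal/mol above the minimum at the reactant end of the path, with C6-H3 at 2.12 Å (bond order 0.02), C3-H3 at 1.10 Å (0.92), C1-C6 at 1.74 Å (0.84).

The next place to stop is near the middle of the stretch. The same three bonds are worth checking again there, along with the energy: at 49% of that stretch the energy is 56.8 kcal/mol, with C6-H3 at 1.65 Å (bond order 0.17), C3-H3 at 1.16 Å (0.76), C1-C6 at 2.20 Å (0.49).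

Where is the top of the hill? In the calculation the transition state comes at 59% of the stretch of the path in which the bonds change. As for the position of that point among the bond changes, the blind forecast that the transition state would be central holds: judged by how far the bond changes have come, the transition state is central.

Do the carbon-carbon bond and the new bond to hydrogen change one after the other? Regarding the sequence: the forecast that C1-C6 would change before C6-H3 along the path has the numbers leaning in its favour: they put C1-C6 ahead, though not by enough on every measure for a firm call.

The forecast that the path would run in one stage holds: the path has a single stage.

That leaves the height of the climb. The path's own top corresponds to a barrier in electronic energy above the minimum at the reactant end of the path at B3LYP-D3(BJ)/def2-SVP in the gas phase that comes to 62.5 kcal/mol. Single points on the same geometries yield a barrier in electronic energy above the minimum at the reactant end of the path at ωB97M-V/def2-TZVP//B3LYP-D3(BJ)/def2-SVP in the gas phase that comes to 70.6 kcal/mol. On the height itself, the blind forecast of 40.0 kcal/mol for the barrier in electronic energy above the minimum at the reactant end of the path at B3LYP-D3(BJ)/def2-SVP in the gas phase lies 22.5 kcal/mol under the calculated value.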